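What happens along the path when `C[C-](C)[N+]#CC1CC1` meets `COC(=O)C#N`?

Let us begin at the reactant end of the path and go slowly, with the whole reaction in front of us: `C[C-:8](C)[N+:2]#[C:1]C1CC1.COC(=O)[C:3]#[N:7]>>COC(=O)[C:3]1=[N:7][C:8](C)(C)[N:2]=[C:1]1C1CC1`. The step drawn here, read from left to right, is a 1,3-dipolar cycloaddition of a nitrile ylide to a cyano group. Now read the left side atom by atom. In the nitrile ylide, C8 carries two methyl groups and the formal negative charge. C8 is bonded to N2, which carries the formal positive charge, and N2 is joined by a triple bond to C1. C1 bears the cyclopropyl group. In the molecule with the cyano group, C3 bears the ester group, and C3 is joined by a triple bond to N7. Keep these labels at hand; everything that comes uses them.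

Now the right side. Two bonds form: C1-C3 and C8-N7. In words, the carbon that bears the cyclopropyl group binds the carbon that bears the ester group, and the carbon with the two methyl groups binds the nitrogen of the cyano group. Walk round the new ring with me: C3, N7, C8, N2, C1, and then back to C3. The ring of the product has five atoms. C3-N7 drops to a double bond, and so does C1-N2. The ester group stays on C3, the cyclopropyl group stays on C1, and both methyl groups stay on C8.

Two conventions come in here. Unless something else is named, barriers are counted from the complex of the two partners and given in electronic energy, in the gas phase, at B3LYP-D3(BJ)/def2-SVP. The charges are IAO charges and the bond orders are of Wiberg's kind, in the IAO basis.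

Keep your eye on two pairs of atoms, C1 with C3 and C8 with N7: the point at 2% of the stretch of the path in which the bonds change has an electronic energy at B3LYP-D3(BJ)/def2-SVP in the gas phase of 1.9 kcal/mol above the complex of the two partners, with 2.56 Å for C1-C3 (bond order 0.09), 2.68 Å for C8-N7 (0.06).

How high is the top of the path? The calculation gives a barrier of 3.6 kcal/mol at B3LYP-D3(BJ)/def2-SVP in the gas phase, in electronic energy, above the complex of the two partners, with a barrier of 4.4 kcal/mol at ωB97M-V/def2-TZVP//B3LYP-D3(BJ)/def2-SVP in the gas phase, in electronic energy, above the complex of the two partners right beside it.

And where on the path does that top lie? The transition state is reached at 29% of the stretch of the path in which the bonds change.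

How far have the two forming bonds come at that point? Early or late is judged here by the bond orders: on average the two forming bonds have come 17% of their way at the transition state (early under 40%, late over 60%), which makes it early; the place on the way, in per cent of the stretch, is a second measure. The path runs in one stage.

Return now to C1 with C3 and C8 with N7: the point at 48% of the stretch of the path in which the bonds change has an electronic energy at B3LYP-D3(BJ)/def2-SVP in the gas phase of 0.8 kcal/mol above the complex of the two partners, with 2.04 Å for C1-C3 (bond order 0.45), 2.25 Å for C8-N7 (0.33). At 48% of that stretch the path is not yet at its end: the energy there lies 57.7 kcal/mol above the minimum at the product end of the path. The calculation finds a -56.9 kcal/mol reaction energy at B3LYP-D3(BJ)/def2-SVP in the gas phase, in electronic energy, between the minima at the two ends of the path.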